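Student: Looking at `C[N-:1][N+:3]#[C:4]c1ccccc1.CS[C:9]#[CH:5]>>CS[c:9]1[c:4](-c2ccccc2)[n:3][n:1](C)[cH:5]1`, what has to happen to the bonds, and how high does the energy go on the way?

Tutor: Start with the bonds that have to be made. C4-C9 forms and N1-C5 forms: those are the two new bonds, and no bond is drawn as breaking outright. Two drawn bonds also change. C4-N3 is drawn triple on the left and as a ring bond on the right, and C9-C5 likewise.

Now read the partners one at a time. In `C[N-:1][N+:3]#[C:4]c1ccccc1`, N1 carries a methyl group and the negative charge, N3 carries the positive charge, and C4 carries the phenyl ring. The chain N1, N3, C4 therefore has three atoms, with a nitrogen at one end and a carbon at the other. In `CS[C:9]#[CH:5]`, C9 carries the methylthio group and C5 carries the hydrogen. So C9 meets C4, the carbon bearing the phenyl ring, and C5 meets N1, the nitrogen bearing the methyl group. In the drawn product, `CS[c:9]1[c:4](-c2ccccc2)[n:3][n:1](C)[cH:5]1`, the methylthio group and the phenyl ring therefore stand on neighbouring ring atoms. The new ring of the product has five members.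

As drawn, from left to right, this step is a 1,3-dipolar cycloaddition of a nitrile imine to an alkyne.

Two conventions come next. The setting, unless another is named: electronic energy, B3LYP-D3(BJ)/def2-SVP, the gas phase, with a barrier measured from the complex of the two partners. Bond orders are Wiberg bond orders in the IAO basis.

Now follow the path from the reactant end. Where does the transition state lie?

The transition state lies at 21% of the stretch of the path in which the bonds change.

What do C4-C9 and N1-C5 look like at that place?

The point at 21% of the stretch of the path in which the bonds change has an electronic energy at B3LYP-D3(BJ)/def2-SVP in the gas phase of 7.7 kcal/mol above the complex of the two partners, with 2.48 Å for C4-C9 (bond order 0.19), 2.28 Å for N1-C5 (0.23).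

What barrier does that make?

The calculation gives a barrier that comes to 7.7 kcal/mol above the complex of the two partners, in electronic energy at B3LYP-D3(BJ)/def2-SVP in the gas phase. Beside it stands a barrier that comes to 9.6 kcal/mol above the complex of the two partners, in electronic energy at ωB97M-V/def2-TZVP//B3LYP-D3(BJ)/def2-SVP in the gas phase.

Is this transition state early or late?

Early or late is judged here by the bond orders: on average the two forming bonds have come 16% of their way at the transition state (early under 40%, late over 60%), which makes it early; the place on the way, in per cent of the stretch, is a second measure. Along the path the bonds change in one stage.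

Then look again at the pairs C4-C9 and N1-C5.

The point at 51% of the stretch of the path in which the bonds change has an electronic energy at B3LYP-D3(BJ)/def2-SVP in the gas phase of 11.7 kcal/mol below the complex of the two partners, with 2.10 Å for C4-C9 (bond order 0.64), 1.85 Å for N1-C5 (0.71). The path goes on beyond the point at 51% of that stretch: the energy there is still 93.3 kcal/mol above the minimum at the product end of the path. In the calculation, the step has a reaction energy of -105.0 kcal/mol between the minima at the two ends of the path, in electronic energy at B3LYP-D3(BJ)/def2-SVP in the gas phase.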